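Put this step on the board and read it with me: `O=C1c2c(cccc2)C(C(Cl)=C1O[c:2]1[cH:6][cH:1]cc(C)c1N)=O.F[C:8](F)F>>O=C1c2ccccc2C(C(O[C:2]2[C@H:6]([C:8](F)(F)F)[CH:1]=CC(C)=C2N)=C1Cl)=O`. The forecaster thought that a strong new carbon-carbon bond should more than pay for giving up the aromatic ring. The step is an addition of a small carbon radical to a carbon of a six-membered aromatic ring. Look at what you can read off the drawing. In the substrate, C6 bears a hydrogen and its neighbour C2 bears the oxygen. In the product, C6 keeps that hydrogen and gains the trifluoromethyl group through the new C6-C8 bond.

What follows for the transition state? The forecaster concluded that the step should be clearly exothermic and the transition state early.

And how easy should the attack be? The trifluoromethyl radical was expected to be highly reactive and strongly electrophilic, so it should favour electron-rich rings. The forecaster judged that the amino group, the methyl group and the aryloxy oxygen should together raise the donor character of this ring. The oxygen was expected to give somewhat less, because the quinone unit should draw on its lone pairs. The forecaster judged that a carbon meta to the amino group would not be the most activated position.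

The forecaster reasoned from additions of this radical to plain benzene. Polar charge transfer from the ring should lower that barrier a little further, and the imperfect position should keep it positive. Weak attraction between the two molecules should help as well. An early transition state should also leave the forming C6-C8 bond long. The forecaster expected it to remain far from its final length.

So how high is the barrier? You need the ground rules now: the zero is the separate molecules, in gas-phase electronic energy. A neural network potential named OrbMol v2 yielded both geometries and energies. For this step the calculation arrives at a barrier that comes to 2.4 kcal/mol. The blind guess of 3.0 kcal/mol for the barrier lay 0.6 kcal/mol too high. For the step as a whole you can read a reaction energy that comes to -23.7 kcal/mol between the isolated, relaxed molecules of both sides. A single initial conformer stands behind the barrier.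

What of the ring bonds at C6? C6-C2 and C1-C6 each drop to a single bond in the product as drawn. Taking the first of these bonds, you find a C6-C2 length of 1.38 Å at the path's start, a C6-C2 distance of 1.40 Å at the saddle point and a C6-C2 distance of 1.49 Å at the product end. The optimised structures give the other one as a C1-C6 distance of 1.39 Å at the reactant end, a C1-C6 distance of 1.41 Å in the transition state and a C1-C6 distance of 1.50 Å at the product end of the path.

Now the new bond itself. You get a C6-C8 distance of 1.54 Å at the path's product end and a C6-C8 distance of 2.21 Å at the saddle point. The guess of 2.35 Å for C6-C8 proved 0.14 Å too long. The potential was fitted to ωB97M-V/def2-TZVPD. To match DFT on steps of this kind, the energy of the separated reactants was raised by four tenths of a kcal/mol.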